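`CCC[N-:5]/[N+:3](C)=[N:1]/C.FC(F)(F)[C:4]#[CH:6]`

Three nitrogen atoms in a chain, N5, N3 and N1, make up the reacting part of one molecule: a propyl group sits on N5, a methyl group on N3 and a methyl group on N1. The other molecule has a carbon-carbon triple bond between C4 and C6, with a trifluoromethyl group on C4 and a hydrogen atom on C6. The step as drawn is `CCC[N-:5]/[N+:3](C)=[N:1]/C.FC(F)(F)[C:4]#[CH:6]>>CCC[N:5]1[N:3](C)[N:1](C)[CH:6]=[C:4]1C(F)(F)F`. The step drawn here, read from left to right, is a 1,3-dipolar cycloaddition of an azimine to an alkyne.

The azimine `CCC[N-:5]/[N+:3](C)=[N:1]/C` is neutral overall and carries two formal charges, the negative one on N5 and the positive one on N3. As drawn, N3 is bonded to N5 by a single bond and to N1 by a double bond. N1 and N5 are the two ends of the chain, and N3 is its middle atom. The alkyne `[CH:6]#[C:4]C(F)(F)F` has two different ends as well. The labels say which end meets which: N1, the end with the methyl group, bonds to C6, the carbon with the hydrogen atom; N5, the end with the propyl group, bonds to C4, the carbon with the trifluoromethyl group. Two bonds form, N1-C6 and N5-C4. N1-N3 drops to a single bond, and C6-C4 drops to a double bond. N5-N3 is drawn as a single bond on both sides of the arrow. At the saddle point the reacting atoms form a ring of five atoms. New in the product `CCC[N:5]1[C:4](C(F)(F)F)=[CH:6][N:1](C)[N:3]1C` is a ring of three nitrogen atoms and two carbon atoms, free of formal charges, in which N1 now bears C6 as a neighbour and N5 bears C4.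

Counted from the separated molecules; in this class two molecules meet at the saddle point; all at B3LYP-D3(BJ)/def2-SVP in the gas phase, the geometries and harmonic frequencies too. Added here is the change in zero-point energy, the energy that a molecule's vibrations keep even at absolute zero. In electronic energy 7.3 kcal/mol, with zero-point energy 8.5 kcal/mol: this reaction's correction comes to +1.2 kcal/mol. Four in five of 338 counted reactions of the class show a correction from +0.7 kcal/mol to +1.3 kcal/mol, median +1.0 kcal/mol. A margin of 0.3 kcal/mol around the electronic barrier plus 1.0 kcal/mol took in at least four in five of these reactions: keep it for a further reaction. This reaction's own sum, 8.3 kcal/mol, misses the computed 8.5 kcal/mol by 0.2 kcal/mol: inside the margin.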